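`c1cc(-c2cc[c:6]([N+:7]#[C-:1])cc2)ccn1`

Question: how high is the barrier of this step, and which quantity does the word barrier stand for? The aryl carbon C6 carries the isocyano group through N7, which bears a formal positive charge, while the terminal atom C1 bears the formal negative charge. Para to C6 on the same benzene ring sits a pyridine ring, joined through the position para to its nitrogen. The step as drawn is `c1cc(-c2cc[c:6]([N+:7]#[C-:1])cc2)ccn1>>c1cc(-c2cc[c:6]([C:1]#[N:7])cc2)ccn1`. Two bonds change: C6-C1 forms and C6-N7 breaks.

As drawn, from left to right, this step is a rearrangement of an isocyanide to a nitrile.

The forecaster pictured the aryl group sliding across the carbon-nitrogen triple bond through a tight cyclic transition state. The forecaster thought that the aryl carbon should carry partial positive character and that the carbon-nitrogen fragment should accept electron density. The forecaster expected only a small pull from the remote pyridine nitrogen through the second ring. The forecaster reasoned that the isocyanide should lie above the nitrile. It argued that the formal divalent carbon and the charge separation would be lost, and that the ring should conjugate slightly better with the nitrile.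

Numbers now need a convention: unless something else is named, an energy here is an electronic energy at ωB97M-V/def2-TZVP on geometries from B3LYP-D3(BJ)/def2-SVP in the gas phase, and a barrier is counted from the reactant at its lowest located minimum. The starting point is the bare electronic energy. For this step the calculation gives a barrier in electronic energy above the reactant at its lowest located minimum at ωB97M-V/def2-TZVP//B3LYP-D3(BJ)/def2-SVP in the gas phase that comes to 37.2 kcal/mol. The blind forecast of 38.0 kcal/mol for the barrier in electronic energy above the reactant at its lowest located minimum at ωB97M-V/def2-TZVP//B3LYP-D3(BJ)/def2-SVP in the gas phase was 0.8 kcal/mol too high, which counts as a hit.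

The vibrations come in next. The first entry on this ladder is a barrier in electronic energy with zero-point energy above the reactant at its lowest located minimum at ωB97M-V/def2-TZVP//B3LYP-D3(BJ)/def2-SVP in the gas phase that comes to 35.5 kcal/mol. Next comes a barrier in enthalpy above the reactant at its lowest located minimum at ωB97M-V/def2-TZVP//B3LYP-D3(BJ)/def2-SVP in the gas phase that comes to 35.4 kcal/mol.

The step carries a barrier in free energy (harmonic, 1 atm) above the reactant at its lowest located minimum at ωB97M-V/def2-TZVP//B3LYP-D3(BJ)/def2-SVP in the gas phase that comes to 35.3 kcal/mol. The free energy of activation is the difference in free energy between the saddle point and the reactant at its lowest located minimum.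

The low modes are the next thing to vary. That treatment gives a barrier in free energy (low modes after Grimme, 1 atm) above the reactant at its lowest located minimum at ωB97M-V/def2-TZVP//B3LYP-D3(BJ)/def2-SVP in the gas phase that comes to 35.3 kcal/mol. The standard state is the last thing to vary. Its change alone leaves a barrier in free energy (harmonic, 1 M) above the reactant at its lowest located minimum at ωB97M-V/def2-TZVP//B3LYP-D3(BJ)/def2-SVP in the gas phase that comes to 35.3 kcal/mol. Both changes at once leave a barrier in free energy (low modes after Grimme, 1 M) above the reactant at its lowest located minimum at ωB97M-V/def2-TZVP//B3LYP-D3(BJ)/def2-SVP in the gas phase that comes to 35.3 kcal/mol.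

The step ends at the nitrile. Its energy balance stands as a -19.7 kcal/mol reaction energy in electronic energy between the minima at the two ends of the path at ωB97M-V/def2-TZVP//B3LYP-D3(BJ)/def2-SVP in the gas phase. A second figure is a -19.2 kcal/mol reaction energy in electronic energy between the minima at the two ends of the path at B3LYP-D3(BJ)/def2-SVP in the gas phase. A third figure is a -19.7 kcal/mol reaction energy in electronic energy between the separate, relaxed molecules of the two sides at ωB97M-V/def2-TZVP//B3LYP-D3(BJ)/def2-SVP in the gas phase. As to this balance, the blind forecast of -22.0 kcal/mol for the reaction energy in electronic energy between the separate, relaxed molecules of the two sides at ωB97M-V/def2-TZVP//B3LYP-D3(BJ)/def2-SVP in the gas phase was 2.3 kcal/mol too low.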